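`COC(=O)C[N-:9]/[N+:2](C)=[N:5]/C.FC(F)(F)[C:6]#[CH:7]`

The ring in which the bonds change has five atoms at the saddle point, N9, N2, N5, C6 and C7, and they belong to this step: `COC(=O)C[N-:9]/[N+:2](C)=[N:5]/C.FC(F)(F)[C:6]#[CH:7]>>COC(=O)C[N:9]1[N:2](C)[N:5](C)[C:6](C(F)(F)F)=[CH:7]1`. The step drawn here, read from left to right, is a 1,3-dipolar cycloaddition of an azimine to an alkyne. What can be read off the drawing? N9 carries the negative charge and the methylene group of the ester, N2 carries the positive charge and a methyl group, and N5 carries the other methyl group. C6 holds the trifluoromethyl group and C7 a hydrogen. Two bonds form, N5-C6 and N9-C7. N5-N2 drops to a single bond. C6-C7, drawn triple on the left, stands as a double bond in the ring of the product.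

The saddle point and the minima on both sides were optimised at B3LYP-D3(BJ)/def2-SVP, and every other level below is a single point on those geometries. Two things stay open. How high is the barrier, and how large is the reaction energy? And what does each become when the level is exchanged?

What follows is electronic energy at B3LYP-D3(BJ)/def2-SVP in the gas phase wherever nothing else is named, with each barrier counted from the separated molecules. The step starts from a barrier of 6.9 kcal/mol in electronic energy above the separated molecules at B3LYP-D3(BJ)/def2-SVP in the gas phase. Beside it stands a reaction energy of -61.9 kcal/mol in electronic energy between the separate, relaxed molecules of the two sides at B3LYP-D3(BJ)/def2-SVP in the gas phase.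

Is the barrier tied to this basis set? Exchanging the basis set brings a barrier of 6.4 kcal/mol in electronic energy above the separated molecules at B3LYP-D3(BJ)/6-31G(d)//B3LYP-D3(BJ)/def2-SVP in the gas phase. The two sides of the drawing come out with a reaction energy of -60.4 kcal/mol in electronic energy between the separate, relaxed molecules of the two sides at B3LYP-D3(BJ)/6-31G(d)//B3LYP-D3(BJ)/def2-SVP in the gas phase. And the shift in the barrier? Set against B3LYP-D3(BJ)/def2-SVP, B3LYP-D3(BJ)/6-31G(d)//B3LYP-D3(BJ)/def2-SVP moves the barrier, counted from the separated molecules, by 0.6 kcal/mol, which counts as about the same, both in electronic energy in the gas phase.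

A further basis set has to be tried as well. Here the step has a barrier of 12.0 kcal/mol in electronic energy above the separated molecules at B3LYP-D3(BJ)/def2-TZVP//B3LYP-D3(BJ)/def2-SVP in the gas phase. The two sides now show a reaction energy of -51.8 kcal/mol in electronic energy between the separate, relaxed molecules of the two sides at B3LYP-D3(BJ)/def2-TZVP//B3LYP-D3(BJ)/def2-SVP in the gas phase. What is the shift this time? Set against B3LYP-D3(BJ)/def2-SVP, B3LYP-D3(BJ)/def2-TZVP//B3LYP-D3(BJ)/def2-SVP raises the barrier, counted from the separated molecules, by 5.1 kcal/mol, both in electronic energy in the gas phase.

Two levels remain, and the same three things have to be known for each. The first is B3LYP/6-31G(d), which gives a barrier of 14.1 kcal/mol in electronic energy above the separated molecules at B3LYP/6-31G(d)//B3LYP-D3(BJ)/def2-SVP in the gas phase. Its companion for the two sides is a reaction energy of -52.9 kcal/mol in electronic energy between the separate, relaxed molecules of the two sides at B3LYP/6-31G(d)//B3LYP-D3(BJ)/def2-SVP in the gas phase. How large is the shift? Set against B3LYP-D3(BJ)/def2-SVP, B3LYP/6-31G(d)//B3LYP-D3(BJ)/def2-SVP raises the barrier, counted from the separated molecules, by 7.2 kcal/mol, both in electronic energy in the gas phase.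

The last level to ask is M06-2X/def2-TZVP, which gives a barrier of 12.4 kcal/mol in electronic energy above the separated molecules at M06-2X/def2-TZVP//B3LYP-D3(BJ)/def2-SVP in the gas phase. For the two sides there stands a reaction energy of -56.9 kcal/mol in electronic energy between the separate, relaxed molecules of the two sides at M06-2X/def2-TZVP//B3LYP-D3(BJ)/def2-SVP in the gas phase. One number is still missing, the shift. Set against B3LYP-D3(BJ)/def2-SVP, M06-2X/def2-TZVP//B3LYP-D3(BJ)/def2-SVP raises the barrier, counted from the separated molecules, by 5.4 kcal/mol, both in electronic energy in the gas phase.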